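Step notes, structures first: `c1(-c2[c:6](nc3ccccc3n2)[Cl:4])c2c(n(c1/C=C/C(OCC)=O)C(C)C)ccc(OC)c2.C[S-:7]>>[c:6]1([S:7]C)nc2ccccc2nc1-c1c(/C=C/C(=O)OCC)n(C(C)C)c2c1cc(cc2)OC.[Cl-:4]`.

C6 carries Cl4. One ring neighbour of C6 is a nitrogen, and the other is the ring carbon that bears the indole unit with its isopropyl group, methoxy group and ester side chain. On the other partner, S7 bears a methyl group and the negative charge. Two bonds change: C6-S7 forms and C6-Cl4 breaks.

The step is an attack of an anion at a halogen-bearing aromatic carbon.

The forecaster reasoned that the two ring nitrogens and the fused benzene ring should make this ring a very good electron acceptor. It judged the thiolate a soft, fairly stabilised anion. The forecaster argued that ion-dipole contacts should stabilise the two partners before attack, so a barrier should remain. It expected the indole unit to reduce the acceptor power slightly, and it thought the ester group too remote to help. At the transition state the forecaster expected S7 to be well bonded to C6 and stretched beyond a normal aryl sulfide bond. It reasoned that the ring should absorb the charge first, and it pictured chloride departing as C6 pyramidalised. C6-Cl4 was expected to be stretched beyond its normal length.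

Now the geometries. The computed structure gives C6-Cl4 at 1.74 Å at the reactant end of the path. The saddle point shows lengths of 2.34 Å for C6-S7 and 1.79 Å for C6-Cl4 at the saddle point. The forecast of 2.17 Å for C6-S7 proved 0.17 Å too short. On the chlorine side, the forecast of 1.95 Å for C6-Cl4 proved 0.16 Å too long. The product shows C6-S7 of length 1.76 Å at the path's product end.

Next, the bonding at the saddle point. Wiberg bond orders and charges were taken from GFN2-xTB. The computation gives C6-S7 with a bond order of 0.40 in the transition state, beside C6-Cl4 with a bond order of 0.90.

How high is the step? Both energies and geometries were computed with OrbMol v2, which is a neural network potential. Barriers count from the two partners' complex, in gas-phase electronic energy, except where stated. The climb comes out as a barrier of 2.7 kcal/mol. The blind forecast of 11.0 kcal/mol for the barrier was 8.3 kcal/mol too high. The path started from one starting conformer.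

Where does the step end? The two sides stand apart by a reaction energy of -36.6 kcal/mol, between the path's two minima, the products lying together as one complex. The potential was trained to match ωB97M-V with def2-TZVPD. The energy of the saddle point was lowered by three tenths of a kcal/mol, a correction fitted to DFT on like steps.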